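`N#C[C@H]1C[C@H:6]2C[N:4]12`

The bond to make is N4-H6 and the bond to break is C6-H6, in the step `N#C[C@H]1C[C@H:6]2C[N:4]12>>N#C[C@H]1C[C-:6]2C[NH+:4]12`. The steps of one class all share one pattern of changing bonds between the same elements; in this step a hydrogen-nitrogen bond forms and a carbon-hydrogen bond breaks; the members are steps that start from one molecule, taken from two public data sets and computed anew. For the class it counts which bonds change and which of them share an atom, nothing else in the molecule; no member has more than 9 non-hydrogen atoms.

The reactant is a neutral bicyclic amine with five ring atoms and a cyano group. C6 and N4 are the two atoms shared by its rings, and C6-N4 is the bond common to a three-membered ring and a four-membered ring. One methylene carbon closes the three-membered ring between C6 and N4. The four-membered ring runs from C6 through a second methylene carbon to the ring carbon that bears the cyano group, and that carbon is bonded to N4. C6 carries H6 as its one hydrogen, beside the two methylene carbons and N4. N4 has three bonds, all of them to carbon. H6 passes between two atoms that are bonded to each other, and at the saddle point C6, H6 and N4 form a ring of three atoms. In the product, N4 bears the former H6 and a formal positive charge, and C6, stripped of H6, bears a formal negative charge.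

The geometries come from B3LYP-D3(BJ)/def2-SVP; the barriers, electronic energies in the gas phase, count from the minimum at the reactant end of the path. 62.5 kcal/mol at B3LYP-D3(BJ)/def2-SVP, 62.0 kcal/mol at ωB97M-V/def2-TZVP: this step's barrier moves by -0.5 kcal/mol between the two. Of its class 223 steps are computed alike: for them that move has a median of -0.8 kcal/mol, and eight of ten lie between -2.2 kcal/mol and +1.9 kcal/mol: this step lies inside that span. Here the allowance outweighs the class's median move, -0.8 kcal/mol; what carries over to a next step computed alike is the barrier at B3LYP-D3(BJ)/def2-SVP plus the class's median, with an allowance of 2.7 kcal/mol, as an estimate of the barrier at ωB97M-V/def2-TZVP: in the class itself that held for eight of ten or more of the steps. For this step the sum of 62.5 kcal/mol and the median is 61.7 kcal/mol; the barrier at ωB97M-V/def2-TZVP is 62.0 kcal/mol, 0.3 kcal/mol away, within the allowance; without the median the distance is 0.5 kcal/mol. This step belongs to the 223 steps counted.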